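`C[C@H:8](C=O)[CH2:5][N+:3](C)(C)[O-:1]`

The bonds to make and break, H8-O1, H8-C8 and C5-N3, come straight from the drawing: `C[C@H:8](C=O)[CH2:5][N+:3](C)(C)[O-:1]>>C[C:8](C=O)=[CH2:5].C[N:3](C)[OH:1]`. As drawn, from left to right, this step is a Cope elimination. The reactant `C[C@H:8](C=O)[CH2:5][N+:3](C)(C)[O-:1]` holds its formal charges on two bonded atoms: N3 is positive, O1 negative. N3 also carries two methyl groups and the methylene carbon C5. C5 is joined to C8, which bears H8, a methyl group and an aldehyde group and is a stereocentre as drawn. H8 passes from C8 to O1, and C5-N3 breaks. N3 leaves with its two methyl groups and O1, and that unit, now carrying H8, is the uncharged hydroxylamine `CN(C)O`. C8-C5 rises to a double bond in `[CH2:5]=[C:8](C)C=O`, where C8 is a stereocentre no more and C5 is a terminal methylene carbon. The zero of every barrier is the reactant at its lowest located minimum; a solvent model enters by single points alone, on the geometries optimised in the gas phase; the level is B3LYP-D3(BJ)/def2-SVP throughout, and the kind of energy is electronic. This step's barrier is 8.7 kcal/mol in the gas phase and 10.8 kcal/mol in a conductor-like polarizable continuum model of acetonitrile: a change of +2.1 kcal/mol. Taking the 73 counted steps of the class together, this change of medium moves the barrier by +4.5 kcal/mol in the median; +2.5 kcal/mol to +5.5 kcal/mol covers eight of ten steps; this step is one of the counted; it lies below that span. If a further step of this class is in question, the estimate of the barrier in the conductor-like model of acetonitrile is the value in the gas phase plus 4.5 kcal/mol, plus or minus 2.0 kcal/mol, the farthest that the span runs from its median; such a margin leaves the continuum model's own error aside. For the step at hand, 8.7 kcal/mol plus 4.5 kcal/mol gives 13.2 kcal/mol; the barrier computed in the conductor-like model of acetonitrile is 10.8 kcal/mol, a distance of 2.4 kcal/mol, outside the margin; without the 4.5 kcal/mol of the rule the gap is 2.1 kcal/mol, the smaller of the two: here the 4.5 kcal/mol takes the estimate further off.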